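`[CH:4]#[N+:9][CH2-:8].CCCC[C:6]#[CH:1]`

Start with the groups on the reacting atoms. In the ylide partner, C4 carries one hydrogen and is triple-bonded to N9, which bears the positive charge as drawn. N9 is also bonded to C8, a methylene end that bears the negative charge. In the alkyne, C1 carries one hydrogen, C6 carries the butyl chain, and a triple bond joins the two. The reaction as drawn is `[CH:4]#[N+:9][CH2-:8].CCCC[C:6]#[CH:1]>>CCCC[C:6]1=[CH:1][CH2:8][N:9]=[CH:4]1`. Two bonds form, C4-C6 and C8-C1. The product is a five-membered ring with one nitrogen in it and the butyl chain on a ring carbon.

As drawn, from left to right, this step is a 1,3-dipolar cycloaddition of a nitrile ylide to an alkyne.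

The forecaster reasoned that the ylide carries no substituent and that the alkyl group neither strongly activates nor deactivates the alkyne. It expected slight distortion of both partners and a low barrier. The forecaster reasoned that the ylide is a high-energy species with separated charges and that relief of that separation should add to the energy released. It expected a strongly exothermic step.

How high is the climb in the calculation? To put numbers on it, unless something else is named, an energy here is an electronic energy at ωB97M-V/def2-TZVP on geometries from B3LYP-D3(BJ)/def2-SVP in the gas phase and a barrier is counted from the separated molecules. The calculation finds a barrier of 9.7 kcal/mol above the separated molecules, in electronic energy at ωB97M-V/def2-TZVP//B3LYP-D3(BJ)/def2-SVP in the gas phase. On the height of the climb, the blind forecast of 7.0 kcal/mol for the barrier in electronic energy above the separated molecules at ωB97M-V/def2-TZVP//B3LYP-D3(BJ)/def2-SVP in the gas phase turned out 2.7 kcal/mol too low.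

A synthetic chemist thinks in free energy, so the kind of energy comes next, one correction at a time. Adding the vibrational ground state brings a barrier of 10.7 kcal/mol above the separated molecules, in electronic energy with zero-point energy at ωB97M-V/def2-TZVP//B3LYP-D3(BJ)/def2-SVP in the gas phase. The next stop is a barrier of 10.3 kcal/mol above the separated molecules, in enthalpy at ωB97M-V/def2-TZVP//B3LYP-D3(BJ)/def2-SVP in the gas phase. The step to free energy brings a barrier of 22.0 kcal/mol above the separated molecules, in free energy (harmonic, 1 atm) at ωB97M-V/def2-TZVP//B3LYP-D3(BJ)/def2-SVP in the gas phase. The treatment of low modes after Grimme gives each vibration an entropy between that of a harmonic oscillator and that of a free rotor, closer to the rotor the softer the vibration, while zero-point energy and enthalpy stay harmonic. With that treatment the figure is a barrier of 22.6 kcal/mol above the separated molecules, in free energy (low modes after Grimme, 1 atm) at ωB97M-V/def2-TZVP//B3LYP-D3(BJ)/def2-SVP in the gas phase. A change of standard state brings a barrier of 20.1 kcal/mol above the separated molecules, in free energy (harmonic, 1 M) at ωB97M-V/def2-TZVP//B3LYP-D3(BJ)/def2-SVP in the gas phase, and with both changes the figure is a barrier of 20.7 kcal/mol above the separated molecules, in free energy (low modes after Grimme, 1 M) at ωB97M-V/def2-TZVP//B3LYP-D3(BJ)/def2-SVP in the gas phase.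

So far the count has started at the separated molecules. The two partners also form a complex, the minimum at the reactant end of the path. With that complex as the zero, the climb comes out as a barrier of 13.8 kcal/mol above the complex of the two partners, in electronic energy at ωB97M-V/def2-TZVP//B3LYP-D3(BJ)/def2-SVP in the gas phase. The same zero gives a barrier of 16.6 kcal/mol above the complex of the two partners, in free energy (harmonic, 1 atm) at ωB97M-V/def2-TZVP//B3LYP-D3(BJ)/def2-SVP in the gas phase, and for the other standard state a barrier of 16.6 kcal/mol above the complex of the two partners, in free energy (harmonic, 1 M) at ωB97M-V/def2-TZVP//B3LYP-D3(BJ)/def2-SVP in the gas phase. The low-mode treatment brings a barrier of 15.6 kcal/mol above the complex of the two partners, in free energy (low modes after Grimme, 1 M) at ωB97M-V/def2-TZVP//B3LYP-D3(BJ)/def2-SVP in the gas phase. The distance between the two zeros can also be read on its own. Counted from the complex of the two partners the barrier in electronic energy at B3LYP-D3(BJ)/def2-SVP in the gas phase is 5.0 kcal/mol higher than counted from the separated molecules. One caution: in a basis of this size each partner borrows the other's basis functions once the two are close, which lowers the complex and the transition state by a few kcal/mol against the separated molecules (basis-set superposition).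

What remains is where the step leads. The path ends at a reaction energy that comes to -89.6 kcal/mol between the minima at the two ends of the path, in electronic energy at ωB97M-V/def2-TZVP//B3LYP-D3(BJ)/def2-SVP in the gas phase. A second figure is a reaction energy that comes to -86.0 kcal/mol between the minima at the two ends of the path, in electronic energy at B3LYP-D3(BJ)/def2-SVP in the gas phase. A third figure is a reaction energy that comes to -94.3 kcal/mol between the separate, relaxed molecules of the two sides, in electronic energy at ωB97M-V/def2-TZVP//B3LYP-D3(BJ)/def2-SVP in the gas phase. The blind forecast of -68.0 kcal/mol for the reaction energy in electronic energy between the separate, relaxed molecules of the two sides at ωB97M-V/def2-TZVP//B3LYP-D3(BJ)/def2-SVP in the gas phase turned out 26.3 kcal/mol too high.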